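Which groups sit on or next to the reacting atoms? The reaction as drawn is `C/[N+:4]([O-:8])=[CH:9]/c1ccc(F)cc1.C[C:6]1=[CH:2]C1>>C[N:4]1[O:8][C@@:6]2(C)C[C@H:2]2[C@@H:9]1c1ccc(F)cc1`.

The step drawn here, read from left to right, is a 1,3-dipolar cycloaddition of a nitrone to an alkene.

The ring that holds the reacting double bond sits under the dipole's middle atom, and the group on that ring's reacting carbon points away from that atom.

What does the nitrone bring to the step? Its reacting chain has three atoms. O8 bears the negative formal charge, and N4 bears the positive formal charge and a methyl group. C9 is double-bonded to N4 and carries one hydrogen and a para-fluorophenyl group.

What does the alkene bring? Its double bond, C2-C6, lies in a three-membered carbon ring whose third member is a methylene carbon. C6 bears a methyl group, and C2 bears one hydrogen.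

Which end of the nitrone meets which end of the alkene? Two bonds form. C9-C2 joins the carbon end of the nitrone to the hydrogen-bearing alkene carbon, and O8-C6 joins the oxygen end to the methyl-bearing alkene carbon.

What becomes of the two double bonds? C9-N4 drops to a single bond, and C2-C6 drops to a single bond. The product carries no formal charge on N4 or O8.

What skeleton results? A five-membered ring runs through N4, O8, C6, C2 and C9, and it shares C2-C6 with the three-membered carbon ring. In the product C6 carries no hydrogen, and its neighbours are O8, C2, the methylene carbon and the methyl carbon. C9, C2 and C6 each have a configuration drawn in the product.

Nothing was optimised in a solvent model: the gas-phase geometries are kept, and the energy in such a model is computed on them as they are; every barrier is taken from the separated molecules; the barriers told here are electronic energies, all at B3LYP-D3(BJ)/def2-SVP.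

The barrier of this step is 5.3 kcal/mol in the gas phase, 6.8 kcal/mol in a conductor-like polarizable continuum model of toluene: the change of medium shifts the barrier by +1.5 kcal/mol.

In the class as counted, 489 steps, this change of medium moves the barrier by +1.6 kcal/mol in the median; +0.9 kcal/mol to +2.4 kcal/mol covers eight of ten steps; this step is not one of the counted; it lies within that span.

As for a further step of this class, to get the barrier in the conductor-like model of toluene, add 1.6 kcal/mol to the one in the gas phase; the margin that goes with the estimate is 0.8 kcal/mol, the span's greatest distance from the median; the margin is on the shift alone, not on how true the continuum model is.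

Worked through for this step, 5.3 kcal/mol plus 1.6 kcal/mol equals 6.9 kcal/mol, and the calculation in the conductor-like model of toluene has 6.8 kcal/mol, and that leaves 0.1 kcal/mol, inside the margin; with nothing added the gap would be 1.5 kcal/mol.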